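`Cl[c:9]1o[cH:7][cH:5][cH:4]1.N#C/[CH:8]=[CH:2]\C#N`

Let us start with the bonds, and you can follow them by their labels. C9-C8 forms and C7-C2 forms, and these two new bonds join the chlorinated furan `Cl[c:9]1[cH:4][cH:5][cH:7]o1` to the dinitrile `N#C/[CH:8]=[CH:2]\C#N`. Inside the furan, C9-C4 drops to a single bond and C5-C7 drops to a single bond, while C4-C5 rises to a double bond. In the alkene, C8-C2 drops to a single bond. Where does the chlorine sit? On C9, one of the two carbons next to the ring oxygen; the other one, C7, carries a hydrogen. Each of C8 and C2 carries one cyano group. With labels the whole step is `Cl[c:9]1o[cH:7][cH:5][cH:4]1.N#C/[CH:8]=[CH:2]\C#N>>N#C[C@H:8]1[C@@:9]2(Cl)O[C@H:7]([CH:5]=[CH:4]2)[C@H:2]1C#N`. At the transition state the reacting atoms form a ring of six atoms, and the approach is exo.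

Now you want the barrier. How high is it, and counted from where? A convention comes ahead of any number: barriers are counted from the separated molecules; unless something else is named they are given in electronic energy, in the gas phase, at ωB97M-V/def2-TZVP//B3LYP-D3(BJ)/def2-SVP. On those terms the calculation gives a barrier in electronic energy above the separated molecules at ωB97M-V/def2-TZVP//B3LYP-D3(BJ)/def2-SVP in the gas phase that comes to 17.8 kcal/mol.

Is that the only honest number for this saddle point? Look at the starting point of the count, and ask what else you may choose for it. With the other choice you get a barrier in electronic energy above the complex of the two partners at ωB97M-V/def2-TZVP//B3LYP-D3(BJ)/def2-SVP in the gas phase that comes to 23.2 kcal/mol. How far apart do the two zeros lie at the level of the geometry itself? There, counted from the complex of the two partners the barrier in electronic energy at B3LYP-D3(BJ)/def2-SVP in the gas phase is 7.3 kcal/mol higher than counted from the separated molecules. The depth of the complex is no sharp number here: in a double-zeta basis close partners borrow each other's basis functions, and that lowers both the complex and the transition state by a few kcal/mol against the separated molecules.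

Next, keep every geometry as it is and change only the level. What comes out? Side by side, with the saddle point and the minima on both sides kept as optimised at B3LYP-D3(BJ)/def2-SVP, the barrier in electronic energy above the separated molecules in the gas phase comes to 15.6 kcal/mol at B3LYP-D3(BJ)/def2-SVP, 14.2 kcal/mol at PBE0-D3(BJ)/def2-TZVP, 17.5 kcal/mol at ωB97X-D/def2-SVP, 21.1 kcal/mol at ωB97X-D/def2-TZVP and 17.8 kcal/mol at ωB97M-V/def2-TZVP. You can also read each one as a shift against the geometry's own level. For one, going from B3LYP-D3(BJ)/def2-SVP to PBE0-D3(BJ)/def2-TZVP//B3LYP-D3(BJ)/def2-SVP, in electronic energy in the gas phase, lowers the barrier, counted from the separated molecules, by 1.4 kcal/mol. For another, going from B3LYP-D3(BJ)/def2-SVP to ωB97X-D/def2-SVP//B3LYP-D3(BJ)/def2-SVP, in electronic energy in the gas phase, raises the barrier, counted from the separated molecules, by 1.9 kcal/mol. And with that functional in the triple-zeta basis, going from B3LYP-D3(BJ)/def2-SVP to ωB97X-D/def2-TZVP//B3LYP-D3(BJ)/def2-SVP, in electronic energy in the gas phase, raises the barrier, counted from the separated molecules, by 5.4 kcal/mol.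

The medium comes at the end. What does a continuum of acetonitrile do? In one model, going from the gas phase to a conductor-like polarizable continuum model of acetonitrile at B3LYP-D3(BJ)/def2-SVP, in electronic energy, lowers the barrier, counted from the separated molecules, by 3.0 kcal/mol. In the other, going from the gas phase to the SMD (solvation model based on density) continuum model of acetonitrile at B3LYP-D3(BJ)/def2-SVP, in electronic energy, lowers the barrier, counted from the separated molecules, by 2.9 kcal/mol. And toluene? In the conductor-like model, going from the gas phase to a conductor-like polarizable continuum model of toluene at B3LYP-D3(BJ)/def2-SVP, in electronic energy, lowers the barrier, counted from the separated molecules, by 1.4 kcal/mol. In the density-based one, going from the gas phase to the SMD (solvation model based on density) continuum model of toluene at B3LYP-D3(BJ)/def2-SVP, in electronic energy, moves the barrier, counted from the separated molecules, by 0.4 kcal/mol, which counts as about the same.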